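Question: which bonds change between the labelled atoms in this step, and how high is its barrier?

In the drawing `CC(=O)[N-:6][N+:1](C)=[CH2:7].CC(=O)O[CH:3]=[CH2:8]>>CC(=O)O[C@@H:3]1[CH2:7][N:1](C)[N:6](C(C)=O)[CH2:8]1`, an acetyl group sits on N6, which carries the formal negative charge, and a methyl group sits on N1, which carries the formal positive charge and a double bond to the methylene carbon C7.

The step drawn here, read from left to right, is a 1,3-dipolar cycloaddition of an azomethine imine to an alkene.

The azomethine imine `[CH2:7]=[N+:1](C)[N-:6]C(C)=O` offers the three-atom chain N6, N1, C7, with N6 and C7 as its ends. The alkene `[CH2:8]=[CH:3]OC(C)=O` carries an acetoxy group, bound through its single-bonded ester oxygen, on C3, which also bears one hydrogen; its other carbon, C8, is a bare methylene. Two bonds form: C7-C3 joins the methylene end of the azomethine imine to the carbon bearing the acetoxy group, and N6-C8 joins the acetyl-bearing nitrogen to the methylene end of the alkene. C7-N1 drops to a single bond, and C3-C8 drops to a single bond. The new ring of the product `CC(=O)O[C@@H:3]1[CH2:7][N:1](C)[N:6](C(C)=O)[CH2:8]1` has five members, three carbons and two adjacent nitrogens, and neither nitrogen bears a formal charge. C3 is now a stereocentre. The saddle point treated here has the exo shape, with the acetoxy group as the reference group.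

The two barriers are taken from the separated molecules; one level serves throughout, B3LYP-D3(BJ)/def2-SVP, for geometries and harmonic frequencies too; free energies are for ideal gases at 1 atm each, 298.15 K; in this class two molecules meet at the saddle point. A free energy of activation holds more than the electronic barrier: the changes in zero-point energy and thermal enthalpy, and the entropy change times minus the temperature. For this step the calculation gives 7.1 kcal/mol in electronic energy and 21.5 kcal/mol in free energy: its correction is +14.4 kcal/mol. Two molecules become one unit at the saddle point, so free motion turns into vibration: the entropy term alone comes to +13.7 kcal/mol. Counted over 101 of the class's steps, the correction has a median of +14.6 kcal/mol; the middle four fifths reach from +13.8 kcal/mol to +15.4 kcal/mol; the step told here lies inside that range. With only the electronic barrier of a further step in hand: add 14.6 kcal/mol, keep 0.8 kcal/mol as margin; at least four of five counted steps lay inside. The rule's answer for this step is 21.7 kcal/mol, the calculated barrier 21.5 kcal/mol; they part by 0.2 kcal/mol: inside the margin.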